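In `COC(=O)[C@:8]12C[C@](C)(C(C)=O)[C@H:4]([CH:2]=[N:9]1)[N:5]=[N:3]2` the groups on the reacting atoms can be read directly from the drawing. C8 carries a methyl ester group and is bonded to N3, to N9 and to a ring methylene. C4 carries one hydrogen and is bonded to N5, to C2 and to an unlabelled ring carbon; that carbon bears a methyl group and an acetyl group and is bonded to the same methylene. C2 carries one hydrogen, and N3, N5 and N9 carry no group outside the rings. The step as drawn is `COC(=O)[C@:8]12C[C@](C)(C(C)=O)[C@H:4]([CH:2]=[N:9]1)[N:5]=[N:3]2>>COC(=O)[C:8]1=[N:9][CH:2]=[CH:4][C@@](C)(C(C)=O)C1.[N:5]#[N:3]`. The step drawn here, read from left to right, is a retro-Diels-Alder loss of dinitrogen from the bicyclic adduct of an azine and an alkene. Three bridges of two atoms each join C8 and C4: N3-N5, drawn double; C2-N9, drawn double; and the pair made up of the methylene and the carbon with the methyl and acetyl groups. Two bonds break: C8-N3 and N5-C4. No pair of atoms that stands unbonded in the reactant is bonded on the product side. One product, `COC(=O)[C:8]1=[N:9][CH:2]=[CH:4][C@@](C)(C(C)=O)C1`, is a single six-membered ring with N9 as its one nitrogen atom. In that ring C8-N9 rises to a double bond, C4-C2 rises to a double bond, and C2-N9 drops to a single bond. The two double bonds are linked through C2-N9. The second product, `[N:5]#[N:3]`, is dinitrogen, made of N3 and N5, and N3-N5 is drawn triple there, double in the reactant. A reaction energy is the difference between the separate, relaxed molecules of the two sides; the geometries come from B3LYP-D3(BJ)/def2-SVP and stay the same at both levels; the energies are electronic, in the gas phase. At M06-2X/def2-TZVP this step's reaction energy is -38.2 kcal/mol; at ωB97M-V/def2-TZVP it is -35.2 kcal/mol, a shift of +3.0 kcal/mol. Within the class, over 538 counted steps, the same change of level shifts the reaction energy by +2.1 kcal/mol in the median, by +1.8 kcal/mol to +2.5 kcal/mol in eight of ten; among those counted, this step lies over that span. On a further step of the class, add 2.1 kcal/mol to the value at M06-2X/def2-TZVP, and the result estimates its reaction energy at ωB97M-V/def2-TZVP, give or take 0.4 kcal/mol, that span's farthest reach from its median; the margin is on the shift between the two levels alone, not on how accurate either level is. This step by the rule: -38.2 kcal/mol plus 2.1 kcal/mol comes to -36.1 kcal/mol; at ωB97M-V/def2-TZVP the calculation gives -35.2 kcal/mol, a gap of 0.9 kcal/mol, outside the margin.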